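The question: which bonds change, and between which atoms, in the step `C=C[CH2:5][CH2:3][O:4][C:8](C)=[O:9]>>C=C[CH:5]=[CH2:3].C[C:8](=[O:4])[OH:9]`?

The ring of atoms in which the bonds change has six members at the saddle point: H5, C5, C3, O4, C8 and O9, taken in that sequence around the ring. The step drawn here, read from left to right, is an ester pyrolysis (syn elimination of an acid from a carboxylic or carbonic ester).

The reactant, `C=C[CH2:5][CH2:3][O:4][C:8](C)=[O:9]`, is an acetate ester whose alcohol part is an unsaturated chain of four carbons. C3 is a methylene carbon bonded to C5 and to the ester oxygen O4. C5 is also a methylene carbon; it bears H5, one further hydrogen and a vinyl group. O4 is the single-bonded oxygen of the ester group and links C3 to C8. C8 bears a methyl group and the double-bonded oxygen O9. The remaining positions on C3 and C5 are taken by hydrogen.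

In this step one bond forms, H5-O9, and two bonds break, H5-C5 and C3-O4. C5-C3 rises to a double bond. O4-C8 rises to a double bond, and C8-O9 drops to a single bond. C3-O4 is the one link between the four-carbon chain and the acetyl part of the ester, so its loss gives two molecules.

One of them is butadiene, `C=C[CH:5]=[CH2:3]`. Its new feature is the C5-C3 double bond, next to the unchanged vinyl group; C5 now bears one hydrogen and C3 two. The other is acetic acid, `C[C:8](=[O:4])[OH:9]`. Its new feature is the hydroxyl group made of O9 and the former H5, and O4 is now the double-bonded oxygen on C8, which keeps its methyl group.

B3LYP-D3(BJ)/def2-SVP, gas phase, for energies, geometries and harmonic frequencies alike; in this class one molecule passes through the saddle point, and both barriers count from the reactant at its lowest located minimum. The energy that vibrations keep at absolute zero, the zero-point energy, differs between starting point and saddle point: that difference is added. The barrier goes from 45.3 kcal/mol in electronic energy to 40.5 kcal/mol with zero-point energy: by -4.8 kcal/mol. Over 208 counted reactions of the class: a median of -4.7 kcal/mol, -5.1 kcal/mol to -4.2 kcal/mol for four in five. For a further reaction of the class: its electronic barrier less 4.7 kcal/mol, margin 0.5 kcal/mol: enough in at least four of five counted reactions. What the median correction gives here, 40.6 kcal/mol, misses the computed 40.5 kcal/mol by 0.1 kcal/mol: inside the margin.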